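Which bonds change in `CC(=O)c1ccc([CH2:9][CH2:4][S@:8](C)=[O:6])cc1>>CC(=O)c1ccc([CH:9]=[CH2:4])cc1.C[S:8][OH:6]`, and what is the barrier of this step? The step drawn here, read from left to right, is a sulfoxide syn elimination. C9 is a benzylic methylene carbon: it stands on the benzene ring, bears H9, and is joined to the methylene carbon C4. An acetyl group stands on the ring para to C9. C4 is bonded to S8, the sulfoxide sulfur, which carries a methyl group and O6, drawn with a double bond to sulfur, and which is a stereocentre as drawn. H9 passes from C9 to O6: the H9-C9 bond breaks and the H9-O6 bond forms. The C4-S8 bond breaks in the same step. C9-C4 rises to a double bond, giving a vinyl group on the ring, with C9 bearing one hydrogen and C4 two. In the other product, S8-O6 has dropped to a single bond: S8 bears the methyl group and O6, and O6 bears the former H9. On geometries from B3LYP-D3(BJ)/def2-SVP throughout: electronic energies in the gas phase, with barriers from the reactant at its lowest located minimum. This step's barrier reads 22.4 kcal/mol at B3LYP/def2-SVP and 22.8 kcal/mol at B3LYP-D3(BJ)/def2-SVP, a move by +0.4 kcal/mol. Of its class 121 steps are computed alike: for them that move has a median of +1.0 kcal/mol, and eight of ten lie between +0.1 kcal/mol and +2.1 kcal/mol: this step lies inside that span. In size the class's median move, +1.0 kcal/mol, stays under the allowance, so the allowance matters more; for a next step of this class computed alike, add the class's median to its barrier at B3LYP/def2-SVP and allow 1.1 kcal/mol either way for the barrier at B3LYP-D3(BJ)/def2-SVP: the sum lay that near in eight of ten or more of the steps counted. Left as they are, this step's two barriers are 0.4 kcal/mol apart; adding the median gives 23.4 kcal/mol and leaves 0.6 kcal/mol: within the allowance; on this step the median added makes the miss larger, not smaller. This step belongs to the 121 steps counted. B3LYP-D3(BJ)/def2-SVP puts this step's barrier too low: on the same geometries ωB97M-V/def2-TZVP gives 33.7 kcal/mol.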